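Which number is "the barrier" of this step: `c1ccc(cc1)NC(Nc1[c:6]([O-:5])c(ccc1)C#N)=O.[CH3:3][Cl:4]>>c1c(C#N)[c:6](c(NC(Nc2ccccc2)=O)cc1)[O:5][CH3:3].[Cl-:4]`?

Begin with the bonds: O5-C3 forms and C3-Cl4 breaks. In the substrate O5 carries the negative charge and sits on ring carbon C6, whose two ring neighbours bear the cyano group and the nitrogen of a urea group. In the chloromethane C3 is bonded to Cl4; in the products C3 is bonded to O5, and Cl4 stands alone as chloride, bearing the charge. What happens here is a halide displacement at carbon by an aryloxide. One saddle point lies between reactants and products, and your question splits in two. In what kind of energy is its height quoted? From which zero is that height counted?

Before any number, one convention: counting starts at the isolated molecules, in gas-phase electronic energy, unless said otherwise. The origin of coordinates and energies is OrbMol v2, a neural network potential. With that settled, this step has an 11.9 kcal/mol barrier, in electronic energy, above the separate molecules. The path began from a single starting conformer.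

Now the kind of energy. Electronic energy is the bare rung of the ladder, and the next rung this calculation offers is free energy, with its low modes treated after Grimme. That treatment places each vibration between an oscillator and a free rotor, and the softer the vibration, the closer to the rotor. Free energy (Grimme's treatment of low modes, 1 atm and 298 K) instead of electronic energy lifts the barrier measured from the isolated molecules by 12.9 kcal/mol. In free energy this step then has a 24.8 kcal/mol barrier, in free energy, above the separated molecules. Both numbers describe one and the same saddle point, and both are correct.

Now the second question: where does the count begin? Two partners offer two zeros: the molecules apart, and the two held as one unit. Return to electronic energy, and this step has a 21.7 kcal/mol barrier, in electronic energy, above the two partners' complex. The electronic barrier is 9.8 kcal/mol higher from the complex of both partners than from the separate molecules. In free energy, the same saddle point has a 23.2 kcal/mol barrier, in free energy, above the complex of the two partners. The potential was built to copy ωB97M-V in def2-TZVPD.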